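How far does the barrier of the step `FC(F)(F)[C:7]#[N+:3][O-:5].C1COC([C:1]#[N:9])O1>>FC(F)(F)[c:7]1[n:3][o:5][c:1](C2OCCO2)[n:9]1` depend on the kind of calculation, and what is there to allow for on a next step of its class? A trifluoromethyl group sits on C7, the carbon of the nitrile oxide `[O-:5][N+:3]#[C:7]C(F)(F)F`, and a dioxolane ring sits on C1, the cyano carbon of `[N:9]#[C:1]C1OCCO1`, bound through the ring carbon that lies between the two ring oxygens. As drawn, from left to right, this step is a 1,3-dipolar cycloaddition of a nitrile oxide to a cyano group. In the nitrile oxide, C7 is triple-bonded to N3, which bears a formal positive charge, and N3 carries O5, which bears a formal negative charge. In the partner, C1 is triple-bonded to N9. Two bonds form: C7-N9 joins the nitrile oxide carbon to the cyano nitrogen, and O5-C1 joins the oxygen to the cyano carbon. At the saddle point the reacting atoms make a ring of five atoms. The product `FC(F)(F)[c:7]1[n:3][o:5][c:1](C2OCCO2)[n:9]1` holds a new five-membered ring with no formal charges, in which C7 bears the trifluoromethyl group and C1 bears O5 and the dioxolane ring. The geometries come from B3LYP-D3(BJ)/def2-SVP; the barriers, electronic energies in the gas phase, count from the separated molecules. -2.8 kcal/mol: by so much this step's barrier moves from M06-2X/def2-TZVP, 15.6 kcal/mol, to ωB97M-V/def2-TZVP, 12.8 kcal/mol. The class's own record, 67 steps computed alike: a median move of -2.9 kcal/mol, eight of ten from -3.3 kcal/mol to -2.3 kcal/mol: this step lies inside that span. The barrier at ωB97M-V/def2-TZVP of a next step computed alike is estimated by its barrier at M06-2X/def2-TZVP with the class's median added, give or take 0.6 kcal/mol: for eight of ten or more of the counted steps the allowance was enough. If nothing is added, this step's barrier at M06-2X/def2-TZVP is 2.8 kcal/mol off the one at ωB97M-V/def2-TZVP; with the median added the sum reads 12.7 kcal/mol and misses by 0.1 kcal/mol: within the allowance. This step is not among the 67 steps counted.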